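`CC1(C)C[C@H:3]2[N:7]=[N:2][C@@H:9]1[CH:8]=[N:5]2>>CC1(C)C[CH:3]=[N:5][CH:8]=[CH:9]1.[N:2]#[N:7]`

`C[C@]1(C(F)(F)F)C[C@@H:3]2[N:7]=[N:2][C@H:9]1[CH:8]=[N:5]2>>C[C@]1(C(F)(F)F)C[CH:3]=[N:5][CH:8]=[CH:9]1.[N:2]#[N:7]`

The two reactions shown share their class: either one, taken from left to right as drawn, is a retro-Diels-Alder loss of dinitrogen from the bridged adduct of an azine and an alkene or allene.

Both reactions share one labelled core. On the left-hand side of the methyl member and of the trifluoromethyl member stands a single bridged bicycle with C3 and C9 as its bridgeheads, and three bridges of two atoms each link these carbons: N7 and N2; N5 and C8; a methylene carbon and a quaternary carbon. On the right-hand side of each member stand two molecules: dinitrogen and a six-membered ring containing N5. C9-N2 breaks, and N7-C3 breaks. N2-N7 rises to a triple bond, in dinitrogen. In the ring, C3-N5 rises to a double bond, C9-C8 rises to a double bond, and N5-C8 drops to a single bond. The one changed group stands on the quaternary carbon. In the methyl member that carbon bears two methyl groups; in the trifluoromethyl member the trifluoromethyl group takes the place of one of them. On both sides of each reaction the quaternary carbon is bonded to C9, an atom whose bonds change, and the changed group sits next to that atom. The methylene carbon separates the quaternary carbon from C3.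

The structures of reactants and products were optimised once, at B3LYP-D3(BJ)/def2-SVP, and their harmonic frequencies come from that level too; lower means further towards the negative; at 1.0 kcal/mol or less apart, two reaction energies are too close to call; one definition serves both members: right-hand side less left-hand side, taken between the separate, relaxed molecules of the two sides; the level B3LYP-D3(BJ)/def2-SVP and the gas phase are common to the four reaction energies; free energy is meant at 298.15 K, with each molecule as an ideal gas at 1 atm; where one molecule becomes two, vibration is traded for the free motion of a further molecule, and the entropy so gained puts the reaction energy in free energy below the electronic one.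

Taken in electronic energy, the reaction energy is -30.6 kcal/mol in the methyl member's case and -32.3 kcal/mol in the trifluoromethyl member's: a difference of 1.7 kcal/mol, and the trifluoromethyl member lies lower.

In free energy the reaction energy of the methyl member is -46.2 kcal/mol and that of the trifluoromethyl member -47.7 kcal/mol, so that the trifluoromethyl member lies 1.5 kcal/mol lower.

On paper, the trifluoromethyl member's reaction forwards and the methyl member's backwards add up to an exchange, whose energy is the trifluoromethyl member's reaction energy less the methyl member's.

The step from electronic energy to free energy changes the reaction energy of the methyl member by -15.6 kcal/mol and that of the trifluoromethyl member by -15.4 kcal/mol; the difference between the two changes by 0.2 kcal/mol, from -1.7 kcal/mol to -1.5 kcal/mol.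

Within the class (416 counted pairs from 385 reactions), a reaction energy shifts by 15.3 kcal/mol in the median, a difference by 0.2 kcal/mol (sizes only); eight in ten differences change by 0.4 kcal/mol at most; ranking is possible in electronic energy for 191 pairs: in free energy the ranking comes out the same in 174, opposite in none, too close to call in 17; the pairs counted for the class include this pair.

For a pair of the class that was not counted, take the difference as it stands in electronic energy and use that value in free energy: eight pairs out of ten stay within 0.4 kcal/mol; the lower member stays the lower in 174 of 191 pairs that can be ranked; one reaction energy alone shifts by 15.3 kcal/mol in the median, at least double the 0.2 kcal/mol of a difference; whether the harmonic treatment is right in itself, these counts do not say.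

This pair's own difference changes by 0.2 kcal/mol between the two settings, within the rule's 0.4 kcal/mol; in electronic energy as in free energy, the lower reaction energy belongs to the trifluoromethyl member.

How often such an estimate holds was counted on some computed cases of the class; for further cases it may hold less often.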